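`C[C@H]1[NH:9][C@H:4]1[CH:7]=[O:1]`

Look at the ring of four atoms that the reacting atoms form at the saddle point: N9, C4, C7 and H7. Every bond that is made or lost here lies on that ring. You start from `C[C@H]1[NH:9][C@H:4]1[CH:7]=[O:1]`, where the formyl carbon C7 hangs on the ring carbon C4, and C4 is bonded to the nitrogen N9. What has to happen? Read it off the whole step, `C[C@H]1[NH:9][C@H:4]1[CH:7]=[O:1]>>[O+:1]#[C-:7].C[C@H]1[NH2+:9][CH-:4]1`. The hydrogen H7 leaves the formyl carbon, that is, C7-H7 breaks. It lands on the nitrogen, where N9-H7 forms. And C4-C7 breaks, which sets carbon monoxide free, `[C-]#[O+]`. What remains is `C[C@@H]1[CH-:4][NH2+:9]1`, drawn with a positive formal charge on N9 and a negative one on C4.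

Now to the energies, and you need a convention before you hear any of them: energies are given in electronic energy at B3LYP-D3(BJ)/def2-SVP in the gas phase, unless something else is named, and a barrier is counted from the minimum at the reactant end of the path. The saddle point and the minima on both sides were optimised at B3LYP-D3(BJ)/def2-SVP; each other level is a single point on those geometries. How high is the climb at the geometry's own level? The calculation gives a 62.7 kcal/mol barrier in electronic energy above the minimum at the reactant end of the path at B3LYP-D3(BJ)/def2-SVP in the gas phase. And where does the path end? For that the calculation gives a reaction energy of 54.8 kcal/mol in electronic energy between the minima at the two ends of the path at B3LYP-D3(BJ)/def2-SVP in the gas phase.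

Here is the question of the hour: how much do these numbers move when you change the level? Begin with the same functional, dispersion term taken away. The calculation then gives a 63.0 kcal/mol barrier in electronic energy above the minimum at the reactant end of the path at B3LYP/def2-SVP//B3LYP-D3(BJ)/def2-SVP in the gas phase. As the calculation has it, at B3LYP-D3(BJ)/def2-SVP, in electronic energy, the D3(BJ) dispersion term moves the barrier, counted from the minimum at the reactant end of the path, by 0.3 kcal/mol, which counts as about the same.

Next functional, next basis set. The calculation gives a 63.2 kcal/mol barrier in electronic energy above the minimum at the reactant end of the path at M06-2X/def2-TZVP//B3LYP-D3(BJ)/def2-SVP in the gas phase, along with a reaction energy of 51.1 kcal/mol in electronic energy between the minima at the two ends of the path at M06-2X/def2-TZVP//B3LYP-D3(BJ)/def2-SVP in the gas phase. What is the shift? In the calculation, going from B3LYP-D3(BJ)/def2-SVP to M06-2X/def2-TZVP//B3LYP-D3(BJ)/def2-SVP, in electronic energy in the gas phase, moves the barrier, counted from the minimum at the reactant end of the path, by 0.5 kcal/mol, which counts as about the same.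

One functional is left, in that same basis set. Here the calculation gives a 62.8 kcal/mol barrier in electronic energy above the minimum at the reactant end of the path at ωB97M-V/def2-TZVP//B3LYP-D3(BJ)/def2-SVP in the gas phase, along with a reaction energy of 49.9 kcal/mol in electronic energy between the minima at the two ends of the path at ωB97M-V/def2-TZVP//B3LYP-D3(BJ)/def2-SVP in the gas phase. And the shift of the barrier this time? By the calculation, going from B3LYP-D3(BJ)/def2-SVP to ωB97M-V/def2-TZVP//B3LYP-D3(BJ)/def2-SVP, in electronic energy in the gas phase, moves the barrier, counted from the minimum at the reactant end of the path, by 0.1 kcal/mol, which counts as about the same.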